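`COC(=O)C[N+:4](=[CH2:6])[O-:2].C[C:1]#[C:9]C>>COC(=O)C[N:4]1[CH2:6][C:1](C)=[C:9](C)[O:2]1`

`c1ccc([N+:4](=[CH2:6])[O-:2])cc1.C[C:1]#[C:9]C>>C[C:1]1=[C:9](C)[O:2][N:4](c2ccccc2)[CH2:6]1`

Taken from left to right as drawn, each of the two reactions is a 1,3-dipolar cycloaddition of a nitrone to an alkyne.

Both reactions share their alkyne, with one methyl group on C1 and one on C9, and both share the nitrone unit, in which the methylene carbon C6 is double-bonded to N4, and N4, formally positive, carries the formally negative O2. The left-hand side of the (methoxycarbonyl)methyl member, like that of the phenyl member, holds two separate molecules: the nitrone and the alkyne. The right-hand side of each holds one molecule, with a five-membered ring running through N4, C6, C1, C9 and O2 and back to N4. This ring has two bonds that the left-hand side lacks: C6-C1 forms and O2-C9 forms. C6-N4 drops to a single bond, and the triple bond C1-C9 stands as a double bond in the ring. The two formal charges are gone. The one changed group sits on N4, itself an atom whose bonds change, on both sides of each reaction. In the (methoxycarbonyl)methyl member, N4 bears a methylene carbon that carries the ester group; in the phenyl member, N4 bears a ring carbon of the phenyl group.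

Lower means more negative or less positive, and a lower member is named only where the two differ by more than 1.0 kcal/mol; both reaction energies are defined alike: the difference between the separate, relaxed molecules of the two sides, with the left-hand side subtracted; gas phase and electronic energy are common to the four reaction energies; structures are not part of the comparison: reactants and products are those optimised at B3LYP-D3(BJ)/def2-SVP for both levels.

At B3LYP/def2-SVP, -43.5 kcal/mol is computed as the reaction energy of the (methoxycarbonyl)methyl member, -47.2 kcal/mol as that of the phenyl member: the phenyl member is lower in reaction energy by 3.7 kcal/mol.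

The (methoxycarbonyl)methyl member's reaction energy at B3LYP-D3(BJ)/def2-SVP amounts to -52.9 kcal/mol, the phenyl member's to -53.2 kcal/mol, 0.3 kcal/mol from each other: no lower member is named.

On paper, the phenyl member's reaction forwards and the (methoxycarbonyl)methyl member's backwards add up to an exchange, whose energy is the phenyl member's reaction energy less the (methoxycarbonyl)methyl member's.

Between B3LYP/def2-SVP and B3LYP-D3(BJ)/def2-SVP the shifts in reaction energy are -9.4 kcal/mol for the (methoxycarbonyl)methyl member, -6.0 kcal/mol for the phenyl member; the difference reads -3.7 kcal/mol at B3LYP/def2-SVP and -0.3 kcal/mol at B3LYP-D3(BJ)/def2-SVP and so changes by 3.4 kcal/mol.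

For this class the count runs over 482 pairs, which draw on 461 reactions: signs aside, the median is 6.6 kcal/mol for a reaction energy's shift and 0.6 kcal/mol for a difference's change, and 1.2 kcal/mol bounds the change in eight pairs out of ten; for the 345 pairs that can be ranked at B3LYP/def2-SVP, the ranking at B3LYP-D3(BJ)/def2-SVP is the same in 291, reversed in 1 and too close to call in 53; this pair is one of the pairs counted for the class.

For a pair of the class that was not counted, no correction is applied: the difference at B3LYP/def2-SVP is taken over at B3LYP-D3(BJ)/def2-SVP, and eight times out of ten that misses by 1.2 kcal/mol or less; the lower member stays the lower in 291 of 345 pairs that can be ranked; for a single reaction energy the median shift is 6.6 kcal/mol: at least twice a difference's 0.6 kcal/mol; whether either level is right in itself, these counts do not say.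

In this pair the difference changes by 3.4 kcal/mol, outside the rule's 1.2 kcal/mol; the phenyl member lies lower at B3LYP/def2-SVP, while at B3LYP-D3(BJ)/def2-SVP no lower member can be named.

How often such an estimate holds was counted on some computed cases of the class; for further cases it may hold less often.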